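We begin with the first thing the forecaster looked at, the drawing on the board: `C[SiH:1](C)[CH2:4][C:2](c1ccccc1F)=[O:3]>>C[SiH:1](C)[O:3][C:2](c1ccccc1F)=[CH2:4]`. The forecaster reasoned that the exchange would give up a silicon-carbon bond for a much stronger silicon-oxygen bond, and that it would give up a carbonyl double bond for a carbon-carbon double bond. It concluded that the step should run downhill.

The step drawn here, read from left to right, is a 1,3-shift of a silyl group from carbon to oxygen.

Let us read the drawing slowly, the way we would with a marker in hand. On the left, Si1 carries two methyl groups and one hydrogen and is bonded to C4, a methylene carbon. C4 is bonded to the carbonyl carbon C2, and C2 carries O3 and a benzene ring with a fluorine on the position next to its point of attachment. On the right, Si1 is bonded to O3 and C2 is doubly bonded to C4. So Si1-O3 forms, Si1-C4 breaks, C2-O3 drops to a single bond and C4-C2 rises to a double bond.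

How would silicon make that crossing? The forecaster pictured Si1, C4, C2 and O3 closed into one ring, with silicon briefly holding both the departing carbon and the arriving oxygen. It argued that silicon would tolerate such an arrangement far better than carbon. It expected that ring to carry a cost all the same. The carbonyl oxygen would have to turn a lone pair toward silicon with the carbonyl pi bond partly broken. The forecaster reasoned that the aryl ring on C2 would stabilise a developing negative charge on the carbon framework somewhat. It thought the ortho fluorine would pull electron density further, and it judged that the barrier should come out somewhat under that of a simple alkyl ketone. The forecaster concluded by naming one figure for that barrier.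

The forecaster expected the silicon-carbon bond to be stretched beyond its normal length at the transition state, though unbroken. It expected the silicon-oxygen bond to be partly formed there. It reasoned that a downhill step that must still largely disrupt the carbonyl should have a central transition state.

Now we go to the calculation, and we begin with the bond that breaks. The optimised structures have Si1-C4 measuring 1.92 Å at the reactant end of the path and Si1-C4 measuring 2.27 Å at the transition state. The forecast of 2.20 Å for Si1-C4 is 0.07 Å shorter than the calculated value and counts as a hit.

Turning to the bond to oxygen, the calculation has Si1-O3 measuring 1.69 Å at the product end of the path and Si1-O3 measuring 1.95 Å at the transition state. The forecast of 2.02 Å for Si1-O3 is 0.07 Å longer than the calculated value and counts as a hit.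

Let us leave the geometry for a moment and ask about energy. Barriers are counted from the minimum at the reactant end of the path; unless something else is named they are given in electronic energy, in the gas phase, at ωB97M-V/def2-TZVP//B3LYP-D3(BJ)/def2-SVP. For the step as a whole we have a reaction energy in electronic energy between the minima at the two ends of the path at ωB97M-V/def2-TZVP//B3LYP-D3(BJ)/def2-SVP in the gas phase that comes to -8.1 kcal/mol.

How high is the climb on the way there? The computed answer is a barrier of 28.7 kcal/mol in electronic energy above the minimum at the reactant end of the path at ωB97M-V/def2-TZVP//B3LYP-D3(BJ)/def2-SVP in the gas phase. The blind forecast of 31.0 kcal/mol for the barrier in electronic energy above the minimum at the reactant end of the path at ωB97M-V/def2-TZVP//B3LYP-D3(BJ)/def2-SVP in the gas phase lies 2.3 kcal/mol over the calculated value.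

What does the transition state look like? Bond orders are Wiberg bond orders in the IAO basis and charges are IAO charges, at B3LYP-D3(BJ)/def2-SVP. We start with the atom that moves, and the calculation has Si1 with a charge of 0.97 e at the reactant end of the path and Si1 with a charge of 1.07 e at the transition state. Over at the oxygen we find O3 with a charge of -0.43 e at the reactant end of the path and O3 with a charge of -0.54 e at the transition state.

Now we write the bond orders on the board. The two bonds to silicon stand at an Si1-O3 bond order of 0.41 and an Si1-C4 bond order of 0.38. Across the carbon frame the same structure has a C4-C2 bond order of 1.38 and a C2-O3 bond order of 1.31.

How far along the way are the two bonds to silicon? Si1-O3 has covered 52% of the way to its product bond order. Si1-C4 has covered 55% of the way to its product bond order. On average the two forming and breaking bonds stand at 54% of their change in bond order. The path has a single stage. The blind forecast that the transition state would be central holds: the transition state is central.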